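In the azide `COC[N:1]=[N+:2]=[N-:8]`, N1 carries a methoxymethyl group and N8 is the bare terminal nitrogen. In the alkene `C[C:4](C(=O)C(F)(F)F)=[CH2:6]`, C4 carries a methyl group and a trifluoroacetyl group, while C6 is a methylene end. The drawn product is `COC[N:1]1[N:2]=[N:8][CH2:6][C@@:4]1(C)C(=O)C(F)(F)F`. As drawn, from left to right, this step is a 1,3-dipolar cycloaddition of an azide to an alkene. N1-C4 forms and N8-C6 forms, and these two new bonds close a ring of five atoms: N1, N2, N8, C6 and C4. C4-C6 drops to a single bond, and N1-N2 drops to a single bond. C4 ends up as a quaternary carbon.

From the structures, the trifluoroacetyl group should lower the empty pi orbital of the alkene. The alkene should then be a good partner for the terminal nitrogen N8. The forecaster reasoned that negative charge developing at C4 would be stabilised by the trifluoroacetyl group. The methyl group on C4 should blunt that activation slightly. The forecaster expected the new quaternary carbon to raise the barrier a little. Trading two pi bonds for two sigma bonds should be clearly favourable. Loss of the azide's stabilisation, the new ring and the quaternary centre should temper that gain. The forecaster concluded that the step would be clearly exothermic.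

How high is the climb? Energies are given in electronic energy at ωB97M-V/def2-TZVP//B3LYP-D3(BJ)/def2-SVP in the gas phase, unless something else is named, and a barrier is counted from the separated molecules. The calculation gives a 17.5 kcal/mol barrier in electronic energy above the separated molecules at ωB97M-V/def2-TZVP//B3LYP-D3(BJ)/def2-SVP in the gas phase. The blind forecast of 19.0 kcal/mol for the barrier in electronic energy above the separated molecules at ωB97M-V/def2-TZVP//B3LYP-D3(BJ)/def2-SVP in the gas phase came out 1.5 kcal/mol too high, which counts as a hit.

The level of theory comes next. On the geometries optimised at B3LYP-D3(BJ)/def2-SVP, the saddle point's and those of the minima on both sides, the barrier in electronic energy above the separated molecules in the gas phase comes to 9.9 kcal/mol at B3LYP-D3(BJ)/def2-SVP, 16.0 kcal/mol at M06-2X/6-311+G(d,p), 20.0 kcal/mol at M06-2X/def2-TZVP, 9.3 kcal/mol at PBE0-D3(BJ)/def2-SVP and 17.5 kcal/mol at ωB97M-V/def2-TZVP. Each other level can be set against the one that produced the geometries. In electronic energy in the gas phase, the change from B3LYP-D3(BJ)/def2-SVP to M06-2X/6-311+G(d,p)//B3LYP-D3(BJ)/def2-SVP raises the barrier, counted from the separated molecules, by 6.1 kcal/mol. Likewise, in electronic energy in the gas phase, the change from B3LYP-D3(BJ)/def2-SVP to M06-2X/def2-TZVP//B3LYP-D3(BJ)/def2-SVP raises the barrier, counted from the separated molecules, by 10.1 kcal/mol. For the remaining level, in electronic energy in the gas phase, the change from B3LYP-D3(BJ)/def2-SVP to PBE0-D3(BJ)/def2-SVP//B3LYP-D3(BJ)/def2-SVP moves the barrier, counted from the separated molecules, by 0.6 kcal/mol, which counts as about the same.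

What remains is where the step leads. The path has a reaction energy in electronic energy between the minima at the two ends of the path at B3LYP-D3(BJ)/def2-SVP in the gas phase that comes to -13.0 kcal/mol. The same path has a reaction energy in electronic energy between the minima at the two ends of the path at ωB97M-V/def2-TZVP//B3LYP-D3(BJ)/def2-SVP in the gas phase that comes to -18.2 kcal/mol. The two sides have a reaction energy in electronic energy between the separate, relaxed molecules of the two sides at ωB97M-V/def2-TZVP//B3LYP-D3(BJ)/def2-SVP in the gas phase that comes to -28.7 kcal/mol. As for the energy of the whole step, the blind forecast of -28.0 kcal/mol for the reaction energy in electronic energy between the separate, relaxed molecules of the two sides at ωB97M-V/def2-TZVP//B3LYP-D3(BJ)/def2-SVP in the gas phase came out 0.7 kcal/mol too high, which counts as a hit.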